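Start with what sits on the reacting atoms in this reaction: `CCC(=O)[C:3]([N:9](C)[CH2:5][CH:1]=[CH2:2])=[CH2:6]>>CCC(=O)/[C:3](=[N:9]/C)[CH2:6][CH2:2][CH:1]=[CH2:5]`. You can see that C3 carries a ketone carbonyl with an ethyl group on it, the nitrogen N9, and a double bond to the methylene end C6. N9 carries a methyl group and an allyl chain, which runs from C5 through C1 to C2 and has its double bond between C1 and C2. Now read across the arrow. C6-C2 forms and N9-C5 breaks. C3-N9 rises to a double bond and C6-C3 drops to a single bond. C5-C1 rises to a double bond and C1-C2 drops to a single bond. The step drawn here, read from left to right, is a Claisen-type [3,3]-sigmatropic rearrangement of an allyl vinyl or allyl aryl ether, sulfide or amine. The reacting atoms form a ring of six atoms at the transition state, and its shape is a chair.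

What would you forecast from the structures alone? The forecaster reasoned that the lone pair on N9 would push density into C6-C3. It thought the ketone on C3 would blunt that push at C6. The forecaster judged that N9-C5 would be weak next to the forming C6-C2 bond. It concluded that the breaking of N9-C5 would run ahead of the forming of C6-C2. The forecaster expected one stage, through a single transition state with no intermediate. The forecaster expected an exothermic step, and it judged that the transition state would be central. The forecaster reasoned that the help of the lone pair would keep the barrier down.

Now walk the path with the calculation. Barriers are counted from the minimum at the reactant end of the path; unless something else is named they are given in electronic energy, in the gas phase, at B3LYP-D3(BJ)/def2-SVP. Bond orders are Wiberg bond orders in the IAO basis and charges are IAO charges. The two bonds to keep your eye on are C6-C2 and N9-C5. At 27% of the stretch of the path in which the bonds change the electronic energy at B3LYP-D3(BJ)/def2-SVP in the gas phase is 21.8 kcal/mol above the minimum at the reactant end of the path, with C6-C2 at 2.31 Å (bond order 0.20), N9-C5 at 1.69 Å (0.79).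

How high is the barrier? The calculation yields a barrier in electronic energy above the minimum at the reactant end of the path at ωB97M-V/def2-TZVP//B3LYP-D3(BJ)/def2-SVP in the gas phase that comes to 33.1 kcal/mol. The path itself has a barrier in electronic energy above the minimum at the reactant end of the path at B3LYP-D3(BJ)/def2-SVP in the gas phase that comes to 28.7 kcal/mol. The blind forecast of 26.0 kcal/mol for the barrier in electronic energy above the minimum at the reactant end of the path at B3LYP-D3(BJ)/def2-SVP in the gas phase lies 2.7 kcal/mol under the calculated value.

Where does the transition state lie? The transition state comes at 48% of the stretch of the path in which the bonds change. The blind forecast that the transition state would be central holds: judged by how far the bond changes have come at the transition state, 46% on average (under 40% early, over 60% late), the transition state is central; the per cent of the stretch says where it lies on the way, which is another measure.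

Do the two bonds change together or one after the other? N9-C5 is half changed at 49% of the stretch of the path in which the bonds change, and C6-C2 is half changed at 52% of that stretch. At the saddle point, N9-C5 and C6-C2 are about equally far along at the transition state. On the sequence, the blind forecast that N9-C5 would change before C6-C2 along the path stays open: the calculation does not settle it. The forecast that the path would run in one stage holds: along the path the bonds change in one stage.

Now look again at C6-C2 and N9-C5 on the descent. At 97% of the stretch of the path in which the bonds change the electronic energy at B3LYP-D3(BJ)/def2-SVP in the gas phase is 3.5 kcal/mol above the minimum at the reactant end of the path, with C6-C2 at 1.61 Å (bond order 0.92), N9-C5 at 2.46 Å (0.06). At 97% of that stretch the path is not yet at its end: the energy there lies 14.7 kcal/mol above the minimum at the product end of the path. The calculation finds a -11.2 kcal/mol reaction energy in electronic energy between the minima at the two ends of the path at B3LYP-D3(BJ)/def2-SVP in the gas phase.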